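`[RhH2+:5]<-1<-2(<-[P:7](C(C)C)(CC[P:4]2(C(C)C)C(C)C)C(C)C)(<-[CH2:2]=[CH:8]1[C@H]([NH2:3])CCC(N1CCC[C@@H](C1)C(=O)OC)=O)<-[OH:1]C`

The organic partner is a terminal alkene, held side-on by rhodium Rh5 through C2 and C8. C8 is attached to a stereocentre carrying the primary amine N3. From that carbon a methylene chain runs to an amide carbonyl, whose nitrogen sits in a piperidine ring, and a methyl ester hangs on a ring carbon separated from that nitrogen by one methylene.

Here is the step: `[RhH2+:5]<-1<-2(<-[P:7](C(C)C)(CC[P:4]2(C(C)C)C(C)C)C(C)C)(<-[CH2:2]=[CH:8]1[C@H]([NH2:3])CCC(N1CCC[C@@H](C1)C(=O)OC)=O)<-[OH:1]C>>[RhH+:5]<-1(<-[OH:1]C)(<-[P:4](CC[P:7]1(C(C)C)C(C)C)(C(C)C)C(C)C)[C@H:8]([C@@H](CCC(=O)N1C[C@@H](C(=O)OC)CCC1)[NH2:3])[CH3:2]`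

What happens here is a hydride shift from a cationic rhodium dihydride to the end carbon of a bound alkene. In the starting complex Rh5 carries bis(diisopropylphosphino)ethane and methanol. A neural network potential named OrbMol v2 produced both geometries and energies. Rh5 also holds H5 and another hydride, and H5 is the atom that travels. In the drawing, C2 ends as a methyl group and C8 as the alkyl carbon on Rh5, while the other hydride, the phosphines and the methanol stay in place. C2-H5 forms, and Rh5-H5 and Rh5-C2 pass into an agostic contact. For the side chain, this is the move that saturates the carbons next to the amine.

The drawing leaves several things open. Does the alkene have to turn before H5 can reach it? Does H5 leave the metal outright once it arrives at C2? Does the methanol keep H1 pointed at the amine N3 along the way? How many ligand arrangements stand behind the numbers? Is a counterion in the model?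

Take the shape in order. At the start the alkene is already lined up with the bond from Rh5 to H5. Follow the hydride next. At the start Rh5-H5 is 1.58 Å, at the transition state 1.63 Å, at the end 1.85 Å. The angle Rh5-H5-C2 reads about 90° at the transition state, against 70° at the start and 97° at the end. C2-H5 is 1.19 Å at the end. At the end H5 and C2 are held by Rh5 in an agostic contact, which the drawing omits. No length is given for C2-H5 in the transition state, where the method is less sure. Now turn to the alkene carbons. Rh5-C2 is 2.26 Å at the start, 2.22 Å at the saddle and 2.32 Å at the end. At the transition state Rh5-C8 is 2.15 Å, at the end 2.07 Å. C8-C2 moves from 1.38 Å through 1.43 Å in the transition state to 1.50 Å. The chelate comes after that. Rh5-P7 measures 2.31 Å in the transition state, against 2.37 Å at the start and 2.23 Å at the end. Rh5-P4 is 2.27 Å at the start, 2.32 Å in the transition state and 2.36 Å at the end. Back at the methanol, one distance answers the question. The distance H1···N3 is 1.8 Å at the start, 1.7 Å in the transition state and 1.7 Å at the end. One arrangement of the ligands was computed.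

That settles the geometry, and the energies come next. OrbMol v2 aims to copy ωB97M-V/def2-TZVPD; a small network trained at this level on like steps corrected its electronic energies. The electronic energies include no zero-point energy, while a hydrogen moves in this step. Barriers count from the starting minimum, in gas-phase electronic energy. The step runs over a 5.3 kcal/mol barrier. The path started from one initial conformer. The end minus the start comes to 0.3 kcal/mol, and the two count as level. The system is a singly charged cation, taken without a counterion. This is a single step of the cycle, from a complex treated as formed.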